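Bonds to make, reading off `C[C:5]#[N+:2][N-:1]c1ccccc1.CO[C:7]#[CH:6]>>CO[c:7]1[n:1](-c2ccccc2)[n:2][c:5](C)[cH:6]1`: N1-C7 and C5-C6, with nothing on the drawing marked as breaking. As drawn, from left to right, this step is a 1,3-dipolar cycloaddition of a nitrile imine to an alkyne.

On the left, `C[C:5]#[N+:2][N-:1]c1ccccc1` has the phenyl group on N1, the methyl group on C5, and N2 between N1 and C5. The partner `[CH:6]#[C:7]OC` has the methoxy group on C7 and a hydrogen on C6. So N1 goes to the carbon with the methoxy group, and C5 goes to the carbon with the hydrogen. The product `CO[c:7]1[cH:6][c:5](C)[n:2][n:1]1-c1ccccc1` has a five-membered ring of N1, N2, C5, C6 and C7, with the phenyl group on N1 next to the methoxy group on C7. The drawing has C5-N2 and C6-C7 as triple bonds on the left and as ring bonds on the right, and the computed order of each goes down along the path.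

The saddle point and the minima on both sides were optimised at B3LYP-D3(BJ)/def2-SVP, in gas phase, and every other level here is a single point on those structures. Open for now: how high is the barrier, what does each other level do to that number on the same structures, and what becomes of the reaction energy? Convention for these notes: energies are given in electronic energy at B3LYP-D3(BJ)/def2-SVP in the gas phase and a barrier is counted from the separated molecules, unless something else is named.

Shifts before barriers. I take one basis set after another under one functional name, then one functional name after another. First stop, the level whose name differs in its suffix alone: in electronic energy in the gas phase, the change from B3LYP-D3(BJ)/def2-SVP to B3LYP/def2-SVP//B3LYP-D3(BJ)/def2-SVP raises the barrier, counted from the separated molecules, by 6.1 kcal/mol. Then the other basis set under that name: in electronic energy in the gas phase, the change from B3LYP-D3(BJ)/def2-SVP to B3LYP/6-31G(d)//B3LYP-D3(BJ)/def2-SVP raises the barrier, counted from the separated molecules, by 4.9 kcal/mol (this shift includes the effect of dropping the dispersion correction). Now a new functional name on the geometry's basis set: in electronic energy in the gas phase, the change from B3LYP-D3(BJ)/def2-SVP to PBE0-D3(BJ)/def2-SVP//B3LYP-D3(BJ)/def2-SVP moves the barrier, counted from the separated molecules, by 0.1 kcal/mol: the two values count as about the same. The same basis set again, with another functional name: in electronic energy in the gas phase, the change from B3LYP-D3(BJ)/def2-SVP to ωB97X-D/def2-SVP//B3LYP-D3(BJ)/def2-SVP raises the barrier, counted from the separated molecules, by 2.9 kcal/mol. Last comes a level with a new functional name and a new basis set name: in electronic energy in the gas phase, the change from B3LYP-D3(BJ)/def2-SVP to M06-2X/def2-TZVP//B3LYP-D3(BJ)/def2-SVP raises the barrier, counted from the separated molecules, by 5.0 kcal/mol.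

Now the barriers, in the same order, with the geometry's own level in front. This step carries a barrier of 4.0 kcal/mol at B3LYP-D3(BJ)/def2-SVP in the gas phase, in electronic energy, above the separated molecules. Next comes a barrier of 10.1 kcal/mol at B3LYP/def2-SVP//B3LYP-D3(BJ)/def2-SVP in the gas phase, in electronic energy, above the separated molecules. After that stands a barrier of 8.9 kcal/mol at B3LYP/6-31G(d)//B3LYP-D3(BJ)/def2-SVP in the gas phase, in electronic energy, above the separated molecules. The saddle point then carries a barrier of 3.9 kcal/mol at PBE0-D3(BJ)/def2-SVP//B3LYP-D3(BJ)/def2-SVP in the gas phase, in electronic energy, above the separated molecules. Then comes a barrier of 6.9 kcal/mol at ωB97X-D/def2-SVP//B3LYP-D3(BJ)/def2-SVP in the gas phase, in electronic energy, above the separated molecules. The round closes with a barrier of 9.0 kcal/mol at M06-2X/def2-TZVP//B3LYP-D3(BJ)/def2-SVP in the gas phase, in electronic energy, above the separated molecules.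

Now the reaction energies, same order, for making the ring of `COc1cc(C)nn1-c1ccccc1`. The step starts with a -113.8 kcal/mol reaction energy at B3LYP-D3(BJ)/def2-SVP in the gas phase, in electronic energy, between the separate, relaxed molecules of the two sides. Next comes a -106.8 kcal/mol reaction energy at B3LYP/def2-SVP//B3LYP-D3(BJ)/def2-SVP in the gas phase, in electronic energy, between the separate, relaxed molecules of the two sides. After that stands a -108.4 kcal/mol reaction energy at B3LYP/6-31G(d)//B3LYP-D3(BJ)/def2-SVP in the gas phase, in electronic energy, between the separate, relaxed molecules of the two sides. The ring formation then carries a -124.0 kcal/mol reaction energy at PBE0-D3(BJ)/def2-SVP//B3LYP-D3(BJ)/def2-SVP in the gas phase, in electronic energy, between the separate, relaxed molecules of the two sides. Then comes a -122.6 kcal/mol reaction energy at ωB97X-D/def2-SVP//B3LYP-D3(BJ)/def2-SVP in the gas phase, in electronic energy, between the separate, relaxed molecules of the two sides. The round closes with a -111.2 kcal/mol reaction energy at M06-2X/def2-TZVP//B3LYP-D3(BJ)/def2-SVP in the gas phase, in electronic energy, between the separate, relaxed molecules of the two sides.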